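I start with the drawing. The step is `CN(C)C(=O)[C:7]1=[C:9](F)[C:2](=[O:3])[C:6](=[O:10])[O:1]1>>CN(C)C(=O)[C:7]([C:9](F)=[C:2]=[O:3])=[O:1].[C-:6]#[O+:10]`. On the left stands a five-membered ring of O1, C6, C2, C9 and C7. C6 carries O10 as a carbonyl group and is bonded to O1 and C2. C2 carries O3 as a second carbonyl group. C9 bears the fluorine. C7 bears the dimethylamide group and is bonded to O1.

Now I read off what has to change. Two bonds break: O1-C6 and C6-C2. Both of them end on C6. So C6 leaves with O10 as `[C-]#[O+]`, with C6-O10 rising to a triple bond, and `CN(C)C(=O)[C:7](=[O:1])[C:9](F)=[C:2]=[O:3]` stays behind. In that molecule O1-C7 rises to a double bond. C9-C7 drops to a single bond. C2-C9 rises to a double bond. C2 keeps C9 and O3 as its two neighbours.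

As drawn, from left to right, this step is a loss of carbon monoxide from a furan-2,3-dione to an alpha-oxoketene.

The saddle point and the minima on both sides were optimised at B3LYP-D3(BJ)/def2-SVP. I keep those geometries. Every other level is a single point on them. Two things are open. How far does the barrier differ at M06-2X/6-311+G(d,p) and at ωB97X-D/def2-TZVP? And how high is it at each level?

The setting, unless another is named: electronic energy, B3LYP-D3(BJ)/def2-SVP, the gas phase, with a barrier measured from the reactant at its lowest located minimum.

I begin with the shifts, one level at a time. Going from B3LYP-D3(BJ)/def2-SVP to M06-2X/6-311+G(d,p)//B3LYP-D3(BJ)/def2-SVP, in electronic energy in the gas phase, moves the barrier, counted from the reactant at its lowest located minimum, by 0.7 kcal/mol: the two values count as about the same. I turn to the second level. Going from B3LYP-D3(BJ)/def2-SVP to ωB97X-D/def2-TZVP//B3LYP-D3(BJ)/def2-SVP, in electronic energy in the gas phase, raises the barrier, counted from the reactant at its lowest located minimum, by 1.1 kcal/mol.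

Now I want the barriers themselves, in the same order. With the saddle point and the minima on both sides kept as optimised at B3LYP-D3(BJ)/def2-SVP, the barrier in electronic energy above the reactant at its lowest located minimum in the gas phase comes to 29.6 kcal/mol at B3LYP-D3(BJ)/def2-SVP, 28.9 kcal/mol at M06-2X/6-311+G(d,p) and 30.7 kcal/mol at ωB97X-D/def2-TZVP.

One more question remains for me: what separates the two sides once the products stand apart? I take the levels in the same order again. For the geometry's own level, the calculation has a reaction energy of 26.7 kcal/mol at B3LYP-D3(BJ)/def2-SVP in the gas phase, in electronic energy, between the separate, relaxed molecules of the two sides. Next comes a reaction energy of 18.8 kcal/mol at M06-2X/6-311+G(d,p)//B3LYP-D3(BJ)/def2-SVP in the gas phase, in electronic energy, between the separate, relaxed molecules of the two sides. I close with a reaction energy of 21.4 kcal/mol at ωB97X-D/def2-TZVP//B3LYP-D3(BJ)/def2-SVP in the gas phase, in electronic energy, between the separate, relaxed molecules of the two sides.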